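`C1CC1[N+:1](=[CH2:3])[O-:9].CC[C:8](C(F)(F)F)=[O:7]`

How does replacing the ethyl group on C8 by a difluoromethyl group alter this ring closure, in its barrier and in its transition state? The ethyl member is drawn as `C1CC1[N+:1](=[CH2:3])[O-:9].CC[C:8](C(F)(F)F)=[O:7]>>CC[C@:8]1(C(F)(F)F)[O:9][N:1](C2CC2)[CH2:3][O:7]1` and the difluoromethyl member as `C1CC1[N+:1](=[CH2:3])[O-:9].FC(F)[C:8](C(F)(F)F)=[O:7]>>FC(F)[C@:8]1(C(F)(F)F)[O:9][N:1](C2CC2)[CH2:3][O:7]1`. On one side stands `C1CC1[N+:1](=[CH2:3])[O-:9]`, common to both members: N1 bears the cyclopropyl group, the methylene carbon C3 and the oxygen O9, with the formal positive charge on N1 and the negative one on O9. On the other side C8 is a carbonyl carbon, double-bonded to O7, and it bears a trifluoromethyl group as well as the group that is varied. The varied group thus sits directly on a reacting atom, one that takes on a new bond to O9. C3-O7 forms, O9-C8 forms, and C3-N1 and O7-C8 each drop to a single bond, so C8, O9, N1, C3 and O7 close into a five-membered ring. C3 reaches C8 through O7 in the product.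

What does the group on C8 do to the barrier? What happens at O9-C8, the new bond on the carbon that carries the group? And what happens at C3-O7, the other new bond?

Energies come first: energies are given in electronic energy at ωB97M-V/def2-TZVP//B3LYP-D3(BJ)/def2-SVP in the gas phase, unless something else is named, and a barrier is counted from the separated molecules. From the difluoromethyl member to the ethyl member the barrier in electronic energy above the separated molecules at ωB97M-V/def2-TZVP//B3LYP-D3(BJ)/def2-SVP in the gas phase goes up by 10.0 kcal/mol, from -5.9 kcal/mol to 4.1 kcal/mol.

At the transition state, the bond to ask about next is O9-C8, and in the calculation O9-C8 at the transition state of the ethyl member, 1.76 Å, is longer than that bond at the transition state of the difluoromethyl member, 1.70 Å. Within the ethyl member, C3-O7 at the transition state of the ethyl member, 2.00 Å, is longer than O9-C8, 1.76 Å; within the difluoromethyl member, C3-O7 at the transition state of the difluoromethyl member, 2.01 Å, is longer than O9-C8, 1.70 Å. Next comes how far each bond has come, and the bond orders are of Wiberg's kind, in the IAO basis, at B3LYP-D3(BJ)/def2-SVP. For the ethyl member, O9-C8 is further along than C3-O7 at the transition state of the ethyl member. Turning to C3-O7 and to the shares of bond order across the pair, the two members are about the same in the C3-O7 distance, the share of its change in bond order that C3-O7 has made and the share of its change in bond order that O9-C8 has made, all at the transition state. As for the position along the path, the transition state is central in both members.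

Where does the step end for each member? Among the products, the reaction energy in electronic energy between the separate, relaxed molecules of the two sides at ωB97M-V/def2-TZVP//B3LYP-D3(BJ)/def2-SVP in the gas phase for the difluoromethyl member, -32.2 kcal/mol, is lower than that for the ethyl member, -25.4 kcal/mol.

Does the O9-C8 distance at the transition state go along with the barrier here?

In this pair the lower barrier in electronic energy above the separated molecules at ωB97M-V/def2-TZVP//B3LYP-D3(BJ)/def2-SVP in the gas phase goes with the shorter O9-C8 distance at the transition state.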